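`C[C@@H:6]1/[C:5](=N/O)[CH2:1][NH:9]1`

How high is the barrier for splitting this small ring into two molecules, and what margin goes with that figure?

Start with the ring of four reacting atoms at the saddle point, C1, C5, C6 and N9, in this reaction: `C[C@@H:6]1/[C:5](=N/O)[CH2:1][NH:9]1>>C[CH:6]=[C:5]=NO.[NH:9]=[CH2:1]`. A carbon-carbon bond breaks, a carbon-nitrogen bond breaks, a carbon-carbon single bond becomes a double bond and a carbon-nitrogen single bond becomes a double bond: this step and the other members of its class, steps that start from one molecule, taken from two public data sets and computed anew, share this pattern of bonds. For the class it counts which bonds change and which of them share an atom, nothing else in the molecule; no member has more than 9 non-hydrogen atoms.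

The reactant is an azetidine, a ring of three carbons and one nitrogen. N9 bears one hydrogen and is joined to C1 and C6. C1 is a methylene carbon that links N9 to C5. C5 bears no hydrogen; it has a double bond to the oxime nitrogen, which lies outside the ring and carries a hydroxy group. C6 bears a methyl group and one hydrogen, and it is a stereocentre as drawn.

Two ring bonds break, C1-C5 and C6-N9, and they stand on opposite sides of the ring and share no atom. C6-C5 rises to a double bond, and N9-C1 rises to a double bond. The products are two open-chain molecules. One is a ketenimine, in which C5 now bears two double bonds, one to C6 and one to the oxime nitrogen, and C6 is no longer a stereocentre. The other is methanimine, with its methylene end C1 double-bonded to N9.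

The two barriers are taken from the minimum at the reactant end of the path; one level serves throughout, B3LYP-D3(BJ)/def2-SVP in the gas phase, for geometries and harmonic frequencies too; in this class one molecule passes through the saddle point. Zero-point energy is what a molecule's vibrations keep at absolute zero; a barrier takes in its change from starting point to saddle point. The electronic barrier of this step, 64.7 kcal/mol, becomes 61.2 kcal/mol with zero-point energy: the correction amounts to -3.5 kcal/mol. 77 steps counted for the class: a median correction of -3.1 kcal/mol, four in five between -3.9 kcal/mol and -1.9 kcal/mol; this step's correction lies inside that range. To estimate a further step of this class, take 3.1 kcal/mol off its electronic barrier and expect to be within 1.2 kcal/mol, as for at least four in five counted steps. What the median correction gives here, 61.6 kcal/mol, misses the computed 61.2 kcal/mol by 0.4 kcal/mol: inside the margin.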